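The bonds change in a ring of five reacting atoms at the saddle point of `FC(F)(F)c1cccc([N:4]=[N+:7]=[N-:6])c1.CO[C:1](C)=[CH2:8]>>CO[C@:1]1(C)[N:4](c2cccc(C(F)(F)F)c2)[N:7]=[N:6][CH2:8]1`. The step drawn here, read from left to right, is a 1,3-dipolar cycloaddition of an azide to an alkene. In the azide `[N-:6]=[N+:7]=[N:4]c1cccc(C(F)(F)F)c1`, N4 carries the benzene ring with its trifluoromethyl group, N7 is the central nitrogen and N6 the terminal one. In the alkene `[CH2:8]=[C:1](C)OC`, C1 bears the methoxy group and a methyl group, while C8 is the methylene end. Two bonds must form: N4-C1 joins the substituted nitrogen to the substituted carbon, and N6-C8 joins the terminal nitrogen to the methylene end. C1-C8 drops to a single bond, and N4-N7 drops to a single bond. The product `CO[C@@:1]1(C)[CH2:8][N:6]=[N:7][N:4]1c1cccc(C(F)(F)F)c1` holds a ring of five atoms, with the methoxy and methyl groups on C1, the benzene ring on N4 and a double bond between N6 and N7.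

The saddle point and the minima on both sides were optimised at B3LYP-D3(BJ)/def2-SVP in the gas phase; every other level here is a single point on those geometries. How high is the barrier at each level? What reaction energy does each level give? By how much does each barrier differ from the one at the geometry's own level?

Unless something else is named, an energy here is an electronic energy at B3LYP-D3(BJ)/def2-SVP in the gas phase and a barrier is counted from the separated molecules. The starting point for this step is an 11.2 kcal/mol barrier at B3LYP-D3(BJ)/def2-SVP in the gas phase, in electronic energy, above the separated molecules. The first single point changes the functional and keeps the basis set, and it gives an 11.5 kcal/mol barrier at PBE0-D3(BJ)/def2-SVP//B3LYP-D3(BJ)/def2-SVP in the gas phase, in electronic energy, above the separated molecules. The second single point keeps that functional and changes the basis set; the calculation arrives at a 15.2 kcal/mol barrier at PBE0-D3(BJ)/def2-TZVP//B3LYP-D3(BJ)/def2-SVP in the gas phase, in electronic energy, above the separated molecules. The third single point returns to the first basis set under another functional, with a 15.6 kcal/mol barrier at ωB97X-D/def2-SVP//B3LYP-D3(BJ)/def2-SVP in the gas phase, in electronic energy, above the separated molecules. The fourth has both a functional and a basis set of its own, and it yields a 15.6 kcal/mol barrier at M06-2X/6-31G(d)//B3LYP-D3(BJ)/def2-SVP in the gas phase, in electronic energy, above the separated molecules.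

Now the reaction energies, in the same order of levels. The geometry's own level gives a reaction energy of -27.9 kcal/mol at B3LYP-D3(BJ)/def2-SVP in the gas phase, in electronic energy, between the separate, relaxed molecules of the two sides. The first single point gives a reaction energy of -35.2 kcal/mol at PBE0-D3(BJ)/def2-SVP//B3LYP-D3(BJ)/def2-SVP in the gas phase, in electronic energy, between the separate, relaxed molecules of the two sides, and the second gives a reaction energy of -29.4 kcal/mol at PBE0-D3(BJ)/def2-TZVP//B3LYP-D3(BJ)/def2-SVP in the gas phase, in electronic energy, between the separate, relaxed molecules of the two sides. The third gives a reaction energy of -35.0 kcal/mol at ωB97X-D/def2-SVP//B3LYP-D3(BJ)/def2-SVP in the gas phase, in electronic energy, between the separate, relaxed molecules of the two sides, and the fourth gives a reaction energy of -35.7 kcal/mol at M06-2X/6-31G(d)//B3LYP-D3(BJ)/def2-SVP in the gas phase, in electronic energy, between the separate, relaxed molecules of the two sides.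

What remains is the size of each shift, level by level. For the first single point, set against B3LYP-D3(BJ)/def2-SVP, PBE0-D3(BJ)/def2-SVP//B3LYP-D3(BJ)/def2-SVP moves the barrier, counted from the separated molecules, by 0.3 kcal/mol: the two values count as about the same; both barriers are in electronic energy in the gas phase. For the second, set against B3LYP-D3(BJ)/def2-SVP, PBE0-D3(BJ)/def2-TZVP//B3LYP-D3(BJ)/def2-SVP raises the barrier, counted from the separated molecules, by 4.0 kcal/mol; both barriers are in electronic energy in the gas phase. For the third, set against B3LYP-D3(BJ)/def2-SVP, ωB97X-D/def2-SVP//B3LYP-D3(BJ)/def2-SVP raises the barrier, counted from the separated molecules, by 4.4 kcal/mol; both barriers are in electronic energy in the gas phase. For the fourth, set against B3LYP-D3(BJ)/def2-SVP, M06-2X/6-31G(d)//B3LYP-D3(BJ)/def2-SVP raises the barrier, counted from the separated molecules, by 4.4 kcal/mol; both barriers are in electronic energy in the gas phase.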